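How far along its path does the saddle point of this ring closure lie, and does that go with the reaction energy?

Let us begin at the reactant end of the path, where no bond has started to change, and write down the whole step: `COC/[CH:5]=[CH:3]/[CH:4]=[CH:1]\[CH:9]=[C:6]=O>>COC[C@H:5]1[CH:3]=[CH:4][CH:1]=[CH:9][C:6]1=O`. As drawn, from left to right, this step is a six-electron ring closure of a dienylketene to a cyclohexa-2,4-dienone.

Take the open chain atom by atom. Its carbon backbone runs C5, C3, C4, C1, C9, C6, and the drawn bonds alternate along it. C3-C5, C1-C4 and C6-C9 are double bonds, while C4-C3 and C9-C1 are single bonds. C6 also carries a double bond to oxygen, so it is the central carbon of the ketene unit and bears no hydrogen. At the other end of the chain, C5 carries one hydrogen and the methoxymethyl group, a methylene joined to an ether oxygen that carries a methyl group. C3, C4, C1 and C9 each carry one hydrogen and nothing else. C3-C5 is drawn trans, with the methoxymethyl group and C4 on opposite sides. C1-C4 is drawn cis, with C3 and C9 on the same side.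

Now go to the other side of the arrow. The product has a ring of six atoms: C5, C3, C4, C1, C9 and C6. One new bond forms, and it is C6-C5, which joins the two ends of the chain and closes the ring. No bond breaks as drawn. The remaining changes are changes of order around the same backbone. C3-C5 drops to a single bond, C1-C4 drops to a single bond, and C6-C9 drops to a single bond. C4-C3 rises to a double bond, and C9-C1 rises to a double bond.

In the product, C6 is a ring ketone carbon, with its carbon-oxygen double bond drawn on both sides of the arrow. C5 is a saturated ring carbon and a stereocentre next to that carbonyl. It still bears its hydrogen and the methoxymethyl group, so of the two atoms joined by the new bond, one bears the oxygen and the other bears the methoxymethyl group.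

A bond's progress is the share made of its change in Wiberg bond order from end to end of the path; the energies, electronic, in the gas phase, at B3LYP-D3(BJ)/def2-SVP, count from the minimum at the reactant end of the path. 5.1 kcal/mol up to the saddle point, -28.4 kcal/mol from end to end of the path. The saddle point in numbers: C6-C5 2.23 Å (bond order 0.26). There the forming bond has come 26% of its way; in its class, 94 steps computed alike, the median is 28% and eight of ten lie between 25% and 29%: this step lies at the lower edge of that span. Of these steps the half with a reaction energy of -28.2 kcal/mol or under has its saddle points at a median of 27%, the other half at 28%: in this class the two halves do not part clearly; this step is of the more downhill half. Taken class by class, 87 classes computed alike: the classes' saddle points lie at a median of 27% in the third with the most downhill median reaction energies (-107.9 kcal/mol to -31.5 kcal/mol), 39% in the middle third, 51% in the third at the uphill end (-9.5 kcal/mol to +39.7 kcal/mol); this step's class, at -28.2 kcal/mol, belongs to the middle third; for related steps textbooks know this direction, the more downhill the earlier the saddle point, as the Hammond postulate.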